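`Br[C:3]#[N+:7][O-:2].FC(F)(F)Oc1ccc([C:1]#[N:6])cc1`

Two bonds have to form, C3-N6 and O2-C1, to carry the left side of `Br[C:3]#[N+:7][O-:2].FC(F)(F)Oc1ccc([C:1]#[N:6])cc1>>FC(F)(F)Oc1ccc(-[c:1]2[o:2][n:7][c:3](Br)[n:6]2)cc1` into its right side. The triple bonds C3-N7 and N6-C1 go down to double bonds in the product. O2 ends up on C1 and N6 on C3, which closes a ring of five atoms with bromine on C3 and the aryl group on C1. As drawn, from left to right, this step is a 1,3-dipolar cycloaddition of a nitrile oxide to a nitrile.

A saddle point separates these two sides. How high is it? And what becomes of that height when the kind of energy changes, or when the count starts from another point? The level is ωB97M-V/def2-TZVP//B3LYP-D3(BJ)/def2-SVP in the gas phase and the energies are given in electronic energy, unless something else is named; a barrier is counted from the separated molecules. The step carries a barrier of 12.0 kcal/mol in electronic energy above the separated molecules at ωB97M-V/def2-TZVP//B3LYP-D3(BJ)/def2-SVP in the gas phase.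

What do the vibrations add to the bare electronic energy? Zero-point energy gives the step a barrier of 12.4 kcal/mol in electronic energy with zero-point energy above the separated molecules at ωB97M-V/def2-TZVP//B3LYP-D3(BJ)/def2-SVP in the gas phase. Enthalpy is the next kind, and here the step has a barrier of 11.8 kcal/mol in enthalpy above the separated molecules at ωB97M-V/def2-TZVP//B3LYP-D3(BJ)/def2-SVP in the gas phase.

What happens to the height in free energy? It is the height that enters a rate: the difference between the saddle point and the starting point of the count once thermal motion at a given temperature and pressure is included. The calculation assigns the step a barrier of 24.9 kcal/mol in free energy (harmonic, 1 atm) above the separated molecules at ωB97M-V/def2-TZVP//B3LYP-D3(BJ)/def2-SVP in the gas phase. Going from electronic energy to free energy (harmonic, 1 atm) at B3LYP-D3(BJ)/def2-SVP in the gas phase raises the barrier, counted from the separated molecules, by 12.9 kcal/mol.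

Where does this value go under another treatment of the low modes, and under another standard state? Low modes handled after Grimme give a barrier of 25.3 kcal/mol in free energy (low modes after Grimme, 1 atm) above the separated molecules at ωB97M-V/def2-TZVP//B3LYP-D3(BJ)/def2-SVP in the gas phase. With the standard state changed, the harmonic treatment gives a barrier of 23.0 kcal/mol in free energy (harmonic, 1 M) above the separated molecules at ωB97M-V/def2-TZVP//B3LYP-D3(BJ)/def2-SVP in the gas phase. The Grimme treatment at that standard state gives a barrier of 23.4 kcal/mol in free energy (low modes after Grimme, 1 M) above the separated molecules at ωB97M-V/def2-TZVP//B3LYP-D3(BJ)/def2-SVP in the gas phase.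

From where is the barrier counted? Every value so far starts at the separated molecules. The two partners also form a complex, the minimum at the reactant end of the path, and that minimum is a zero of its own. From this complex the step has a barrier of 17.9 kcal/mol in electronic energy above the complex of the two partners at ωB97M-V/def2-TZVP//B3LYP-D3(BJ)/def2-SVP in the gas phase. In free energy, the same complex gives a barrier of 20.8 kcal/mol in free energy (harmonic, 1 atm) above the complex of the two partners at ωB97M-V/def2-TZVP//B3LYP-D3(BJ)/def2-SVP in the gas phase.

Where does the step lead? The path ends at the ring compound `FC(F)(F)Oc1ccc(-c2nc(Br)no2)cc1`. The path has a reaction energy in electronic energy between the minima at the two ends of the path at B3LYP-D3(BJ)/def2-SVP in the gas phase that comes to -55.2 kcal/mol. The step has a reaction energy in electronic energy between the minima at the two ends of the path at ωB97M-V/def2-TZVP//B3LYP-D3(BJ)/def2-SVP in the gas phase that comes to -61.4 kcal/mol.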